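In `C[N-:4][N+:8]#[C:6]c1ccc(F)cc1` the nitrogen N4 carries a methyl group and the formal negative charge, N8 beside it carries the positive charge, and C6 bears the fluorophenyl ring. In `N#C[C:7]#[CH:1]` the cyano group sits on C7, and C1 has only a hydrogen. The bonds C6-C7 and N4-C1 form, so a five-membered ring closes, drawn in `C[n:4]1[n:8][c:6](-c2ccc(F)cc2)[c:7](C#N)[cH:1]1` with the cyano group next to the aryl group.

How high should the climb be? The forecaster reasoned that the dipole is nucleophilic at its carbon and its terminal nitrogen. It reasoned that the alkyne carbon remote from the cyano group is the more electrophilic one. The pairing of the strongest nucleophilic site with that carbon should make the transition state cheap to reach. The forecaster thought that the aryl ring steadies the dipole and would add something to the barrier, and that the fluorine would hardly count.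

How much energy should come out? The forecaster argued that two pi bonds are traded for two sigma bonds, that a high-energy dipole is consumed, and that the new ring would be stabilised as a heteroaromatic.

A convention is needed for the energies: the level is ωB97M-V/def2-TZVP//B3LYP-D3(BJ)/def2-SVP in the gas phase and the energies are given in electronic energy, unless something else is named; a barrier is counted from the separated molecules. The saddle point then stands for a 1.0 kcal/mol barrier in electronic energy above the separated molecules at ωB97M-V/def2-TZVP//B3LYP-D3(BJ)/def2-SVP in the gas phase. The blind forecast of 10.0 kcal/mol for the barrier in electronic energy above the separated molecules at ωB97M-V/def2-TZVP//B3LYP-D3(BJ)/def2-SVP in the gas phase came out 9.0 kcal/mol too high. On the energy of the whole step, the blind forecast of -76.0 kcal/mol for the reaction energy in electronic energy between the separate, relaxed molecules of the two sides at ωB97M-V/def2-TZVP//B3LYP-D3(BJ)/def2-SVP in the gas phase came out 43.6 kcal/mol too high.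

What does the kind of energy do to this number? With vibrations included, going from electronic energy to electronic energy with zero-point energy at B3LYP-D3(BJ)/def2-SVP in the gas phase moves the barrier, counted from the separated molecules, by 0.9 kcal/mol, which counts as about the same. One step on, going from electronic energy to enthalpy at B3LYP-D3(BJ)/def2-SVP in the gas phase moves the barrier, counted from the separated molecules, by 0.3 kcal/mol, which counts as about the same. For the free energy, going from electronic energy to free energy (harmonic, 1 atm) at B3LYP-D3(BJ)/def2-SVP in the gas phase raises the barrier, counted from the separated molecules, by 12.7 kcal/mol. Treating the low modes separately leaves a 13.8 kcal/mol barrier in free energy (low modes after Grimme, 1 atm) above the separated molecules at ωB97M-V/def2-TZVP//B3LYP-D3(BJ)/def2-SVP in the gas phase.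

The standard state of a free energy fixes the concentration or pressure at which every species is counted, one mole per litre being the usual choice for dissolved species. With that choice the computed value is an 11.9 kcal/mol barrier in free energy (low modes after Grimme, 1 M) above the separated molecules at ωB97M-V/def2-TZVP//B3LYP-D3(BJ)/def2-SVP in the gas phase.

What do other levels give on the same geometries? Side by side, with the saddle point and the minima on both sides kept as optimised at B3LYP-D3(BJ)/def2-SVP, the barrier in electronic energy above the separated molecules in the gas phase comes to -2.7 kcal/mol at B3LYP-D3(BJ)/def2-SVP, -0.9 kcal/mol at M06-2X/6-31G(d), -3.3 kcal/mol at PBE0-D3(BJ)/def2-SVP, -1.4 kcal/mol at PBE0-D3(BJ)/def2-TZVP and 1.0 kcal/mol at ωB97M-V/def2-TZVP.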